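One bond has to be made and one broken in `c1ccc(C[C:3]2=[CH:6][CH:7]=[CH:1][C@@H:2]2[SiH3:8])cc1>>c1ccc(C[C:3]2=[CH:2][C@@H:1]([SiH3:8])[CH:7]=[CH:6]2)cc1`: Si8-C1 forms and Si8-C2 breaks. The silyl group leaves C2 and ends on the neighbouring ring carbon C1.

What does the ring look like at the start? It has five carbons, C2, C3, C6, C7 and C1 in that sequence around the ring. C2 is the one saturated ring carbon: it bears the silyl group and a hydrogen. C3 bears the benzyl group. The two double bonds of the ring are drawn at C6-C3 and C1-C7, with the single bond C7-C6 between them, and C2-C3 is a single bond.

What must happen to those double bonds once silicon changes carbon? C1 has a double bond to C7 and a hydrogen, and it takes on silicon as a new substituent, so C1-C7 drops to a single bond. C2 gives up silicon and keeps its hydrogen, so C2-C3 rises to a double bond. That leaves C3 with a bond to spare and C7 with one bond missing. So C6-C3 drops to a single bond and C7-C6 rises to a double bond.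

What stands at the end? The product again has a five-membered ring with two double bonds, now at C2-C3 and C7-C6. C1 is the saturated ring carbon, with the silyl group and its hydrogen. C3 still bears the benzyl group, and neither the methylene link nor the phenyl ring takes part in any of these changes. In the reactant the silyl-bearing carbon is directly bonded to C3; in the product C2 stands between C1 and C3.

How high is the barrier for this shift of silicon from C2 to C1?

Energies are electronic, at B3LYP-D3(BJ)/def2-SVP; the barrier is counted from the minimum at the reactant end of the path; each number in a solvent rests on single points at the gas-phase geometries and is set against the gas phase; 0.5 kcal/mol or less counts as about the same. The calculation gives this shift a barrier of 14.5 kcal/mol in the gas phase.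

Acetonitrile lowers the barrier by 0.4 kcal/mol in the conductor-like model and lowers it by 0.4 kcal/mol in SMD: both count as about the same as in the gas phase. Toluene lowers the barrier by 0.2 kcal/mol in the conductor-like model and lowers it by 0.2 kcal/mol in SMD: both count as about the same as in the gas phase. Acetonitrile and toluene leave the barrier about where the other does, 0.2 kcal/mol apart, both in the conductor-like model.

Charges are IAO charges. The labelled atoms are the ring carbons C1, C2, C3, C6 and C7 and the silicon atom Si8, and at them Si8-C1 forms, Si8-C2 breaks, C2-C3 rises to a double bond, C7-C6 rises to a double bond, C1-C7 drops to a single bond and C6-C3 drops to a single bond. The labelled atoms bear about as much charge, whatever its sign, at the transition state as at the reactant end of the path. Of every 100 steps computed alike whose labelled atoms bear about as much charge, signs aside, at the transition state, acetonitrile in the conductor-like model lowers the barrier in 48, leaves it about the same in 35 and raises it in 17: this step is one of the 35 with about the same barrier; in SMD acetonitrile leaves this step's barrier about the same.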